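As drawn in the reaction `c1ccc([C:8]#[N+:9][N-:3][C:5](C2OCCO2)=[CH2:7])cc1>>c1ccc([C:8]2=[N:9][N:3]=[C:5](C3OCCO3)[CH2:7]2)cc1`, a phenyl group sits on C8, and a dioxolane ring, joined through the carbon between its two oxygens, sits on C5. The other end of the reacting chain, C7, is a methylene carbon with two hydrogens, and N9 and N3, which link C8 to C5, carry no substituent. The reactant is an open-chain, overall neutral molecule in which five atoms run in sequence: C8 is triple-bonded to N9, which bears a formal positive charge; N9 is bonded to N3, which bears a formal negative charge; N3 is singly bonded to C5; and C5 is double-bonded to C7. The step joins the two ends of this chain, and C8-C7 forms. In the same step, C5-C7 drops to a single bond, N3-C5 rises to a double bond, and C8-N9 drops to a double bond. As drawn, no bond breaks. The product carries no formal charges, and its new ring has five atoms. C7 is now a ring methylene carbon, bonded to both C8 and C5. For this reaction's class there is a card (the numbers of one class's reactions, counted together), made from 34 reactions that we computed ourselves; as drawn, each is a 1,5-electrocyclisation of an N-vinyl nitrile imine; they all start from an N-vinyl nitrile imine with phenyl on the nitrile carbon and a group on the vinyl carbon that bears nitrogen. The level is ωB97M-V/def2-TZVP//B3LYP-D3(BJ)/def2-SVP in the gas phase, the energies are electronic, and a barrier counts from the minimum at the reactant end of the path. The barriers on the card centre on a median of 13.3 kcal/mol and, for eight of ten, stay between 11.8 kcal/mol and 14.4 kcal/mol. Tried on its own members, each left out in turn, the median of the others misses the calculated barrier by 0.8 kcal/mol on the mean; 91% of these estimates lie within two kcal/mol. The card's estimate for this reaction, made without it, comes to 13.3 kcal/mol. Calculated, this reaction's barrier is 14.0 kcal/mol. Of the card's barriers eight in ten fill a range, and this one lies inside it. The estimate came out 0.7 kcal/mol too low, a miss about as large as the card's mean error of 0.8 kcal/mol. At the saddle point, for C8-C7 eight of ten of the card's reactions have 2.39 Å to 2.45 Å, the card estimates 2.42 Å, and the calculation gives 2.39 Å.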